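We start with the ring of atoms in which the bonds change, and to find it we write the reaction on the board: `N#C[C:3]1=[CH:7]C[CH:9]=[CH:8]1.CCOC(=O)[C:6]#[CH:4]>>CCOC(=O)[C:6]1=[CH:4][C@@H:9]2C[C@H:7]1[C:3](C#N)=[CH:8]2`. Let us read the left side slowly. One molecule is a five-membered carbon ring with a cyano group on C3. C3 and C7 share a double bond, C8 and C9 share another, a single bond joins C3 to C8, and a methylene group bridges C7 and C9. The other molecule has a triple bond between C6 and C4, with the ester group on C6 and a hydrogen on C4.

Now the right side. Two new bonds form, C7-C6 and C9-C4. C3-C8 rises to a double bond, while C7-C3 and C8-C9 each drop to a single bond. C6-C4, triple on the left, is a double bond on the right. At the saddle point the reacting atoms form a ring of six atoms: C7, C3, C8, C9, C4 and C6.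

As drawn, from left to right, this step is a Diels-Alder reaction with an alkyne as the dienophile. Turning an acyl group about its bond to the alkyne carbon can give more than one saddle point, and only one of them is given here, so its barrier is not shown to be the lowest; in a check of twelve reactions of ester and ketone alkynes (b3lyp-d3bj with def2-svp, three starts each, one group turned) two or three were found, the next about as high as the lowest on ten.

The saddle point and the minima on both sides are optimised at B3LYP-D3(BJ)/def2-SVP in gas phase, and each of the other levels is a single point on those geometries. So we have questions to put to this one saddle point. How high is its barrier at the geometry's own level? What does each of the other levels make of that barrier? And what becomes of the reaction energy from level to level?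

Let us fix our convention: what follows is electronic energy at B3LYP-D3(BJ)/def2-SVP in the gas phase, with each barrier counted from the separated molecules, wherever nothing else is named. We take the shifts before the barriers. Here is the level whose name differs from the reference in the basis set: with B3LYP-D3(BJ)/def2-SVP as the reference, B3LYP-D3(BJ)/def2-TZVP//B3LYP-D3(BJ)/def2-SVP gives a barrier, counted from the separated molecules, that is 3.7 kcal/mol higher, in electronic energy in the gas phase. Now the level whose name differs in both functional and basis set: with B3LYP-D3(BJ)/def2-SVP as the reference, ωB97M-V/def2-TZVP//B3LYP-D3(BJ)/def2-SVP gives a barrier, counted from the separated molecules, that is 5.5 kcal/mol higher, in electronic energy in the gas phase.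

Now for the barriers themselves. At the geometry's own level, the calculation puts the saddle point at a 9.3 kcal/mol barrier in electronic energy above the separated molecules at B3LYP-D3(BJ)/def2-SVP in the gas phase. The next single point yields an 8.3 kcal/mol barrier in electronic energy above the separated molecules at B3LYP-D3(BJ)/6-31G(d)//B3LYP-D3(BJ)/def2-SVP in the gas phase. Another single point gives us a 13.0 kcal/mol barrier in electronic energy above the separated molecules at B3LYP-D3(BJ)/def2-TZVP//B3LYP-D3(BJ)/def2-SVP in the gas phase. The remaining one comes out with a 14.8 kcal/mol barrier in electronic energy above the separated molecules at ωB97M-V/def2-TZVP//B3LYP-D3(BJ)/def2-SVP in the gas phase.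

The reaction energies are still open, and we take them in the same sequence. We begin with a reaction energy of -44.1 kcal/mol in electronic energy between the separate, relaxed molecules of the two sides at B3LYP-D3(BJ)/def2-SVP in the gas phase. Then we write down a reaction energy of -45.1 kcal/mol in electronic energy between the separate, relaxed molecules of the two sides at B3LYP-D3(BJ)/6-31G(d)//B3LYP-D3(BJ)/def2-SVP in the gas phase. Beside these goes a reaction energy of -36.4 kcal/mol in electronic energy between the separate, relaxed molecules of the two sides at B3LYP-D3(BJ)/def2-TZVP//B3LYP-D3(BJ)/def2-SVP in the gas phase. The board closes with a reaction energy of -43.0 kcal/mol in electronic energy between the separate, relaxed molecules of the two sides at ωB97M-V/def2-TZVP//B3LYP-D3(BJ)/def2-SVP in the gas phase.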